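`CC(=O)OC[C:9](=[O:2])[CH:4]=[C:5]=[O:7].[CH:8]#[CH:3]>>CC(=O)OC[c:9]1[o:2][cH:8][cH:3][c:5](=[O:7])[cH:4]1`

`CC[C:9](=[O:2])[CH:4]=[C:5]=[O:7].[CH:8]#[CH:3]>>CC[c:9]1[o:2][cH:8][cH:3][c:5](=[O:7])[cH:4]1`

The pair shown is made of two reactions of a single class: from left to right as drawn, a [4+2] cycloaddition of an alpha-oxoketene with an alkyne to a 4H-pyran-4-one each time.

Both the acetoxymethyl member and the ethyl member have the alkyne, with its triple bond C8-C3, as one molecule on the left-hand side. The other molecule on that side is in each case an alpha-oxoketene: the ketone carbon C9 carries O2 and is joined to C4, and C4 is doubly bonded to the ketene carbon C5, which bears O7. The right-hand side of each reaction is a single molecule with a six-membered ring. Its ring atoms run O2, C8, C3, C5, C4, C9. Two bonds form, O2-C8 and C5-C3, and none breaks as drawn. O2-C9 drops to a single bond, C4-C5 drops to a single bond, C9-C4 rises to a double bond, and C8-C3 is a double bond on the right-hand side.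

The changed group stands on C9. In the acetoxymethyl member it is an acetoxymethyl group, whose methylene carbon is bonded to C9 and to the oxygen of an acetate ester; in the ethyl member it is an ethyl group. On the left-hand side C9 is the ketone carbon; on the right-hand side it is the ring carbon between O2 and C4. On both sides the group sits directly on an atom whose bonds change, one atom away from O2, an end of the new bond O2-C8.

Only the kind of energy changes; level and medium stay B3LYP-D3(BJ)/def2-SVP and the gas phase; right-hand side less left-hand side, taken between the separate, relaxed molecules of the two sides: that is either member's reaction energy; neither kind of energy has structures of its own: structures and harmonic frequencies are those of B3LYP-D3(BJ)/def2-SVP; lower means further towards the negative; at 1.0 kcal/mol or less apart, two reaction energies are too close to call; each free energy is that of ideal gases at 1 atm and 298.15 K; two molecules end as one in both reactions: translation and rotation are given up for vibration, a loss of entropy that the free energy counts and the electronic energy does not.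

The acetoxymethyl member has a reaction energy of -61.4 kcal/mol in electronic energy, the ethyl member one of -64.2 kcal/mol; the ethyl member's reaction energy is the lower of the two, by 2.8 kcal/mol.

The acetoxymethyl member's reaction energy in free energy amounts to -44.1 kcal/mol, the ethyl member's to -46.0 kcal/mol: a difference of 1.9 kcal/mol, and the ethyl member lies lower.

The difference, the ethyl member's reaction energy less the acetoxymethyl member's, is itself a reaction energy: that of a formal exchange, the ethyl member's reaction run forwards and the acetoxymethyl member's run backwards.

The acetoxymethyl member's reaction energy shifts by +17.3 kcal/mol between electronic energy and free energy; the ethyl member's shifts by +18.2 kcal/mol; that takes the difference from -2.8 kcal/mol to -1.9 kcal/mol: a change of 0.9 kcal/mol.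

From 229 reactions of this class 333 pairs were formed and counted: this change of the kind of energy shifts a reaction energy by 18.8 kcal/mol and the difference within a pair by 0.5 kcal/mol, median sizes; in eight pairs out of ten the difference changes by at most 1.1 kcal/mol; a lower member is named in electronic energy in 217 pairs; in free energy that member stays lower in 201, gives way in none, and the call is too close in 16; this pair is part of that count.

Looking ahead to the next pair of this class, carry the difference in electronic energy over unchanged; eight times out of ten the difference in free energy lies within 1.1 kcal/mol of that; of the 217 ranked pairs the ranking survives in 201; one reaction energy alone shifts by 18.8 kcal/mol in the median, at least double the 0.5 kcal/mol of a difference; the accuracy of the harmonic treatment is not what these counts test.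

Carried over unchanged, this pair's difference would be off by 0.9 kcal/mol, within the 1.1 kcal/mol allowed; the ethyl member stays the lower member, in electronic energy and in free energy.

How often such an estimate holds was counted on some computed cases of the class; for further cases it may hold less often.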